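`F[CH2:2]/[CH:11]=[CH:10]\[CH:9]=[CH:8]/[CH:7]=[CH2:3]>>F/[CH:2]=[CH:11]/[CH:10]=[CH:9]\[CH:8]=[CH:7]/[CH3:3]`

`NC(=O)[CH2:2]/[CH:11]=[CH:10]\[CH:9]=[CH:8]/[CH:7]=[CH2:3]>>NC(=O)/[CH:2]=[CH:11]/[CH:10]=[CH:9]\[CH:8]=[CH:7]/[CH3:3]`

Read from left to right, both reactions drawn here are of one class: each is a [1,7]-sigmatropic hydrogen shift.

Same in both: a chain of seven carbons, running C2, C11, C10, C9, C8, C7, C3, with three double bonds drawn in the reactant, at C11-C10, C9-C8 and C7-C3. C2 is the saturated carbon at one end of the chain, carrying H2, one further hydrogen and the group. C3 is the methylene end at the other. For the fluoro member and the carbamoyl member alike, H2-C2 breaks and H2-C3 forms in the same step. The double bonds shift along the chain as drawn: C2-C11, C10-C9 and C8-C7 rise to a double bond, while C11-C10, C9-C8 and C7-C3 drop to a single bond.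

The one change is the group on C2. The fluoro member has a fluorine atom there. The carbamoyl member has a carbamoyl group, bound to C2 through its carbonyl carbon, which also carries the oxygen and the amino nitrogen. Either way, the group stands directly on a reacting atom, the carbon of the breaking bond, at the opposite end of the chain from C3.

Products: C3 is now a methyl carbon, and C2 is a doubly bonded carbon that still carries the group and one hydrogen.

Every barrier below is an electronic energy at B3LYP-D3(BJ)/def2-SVP; the geometries come from the gas phase for both media; which barrier is the lower is said only for gaps over 1.0 kcal/mol; both members' barriers are counted from the reactant at its lowest located minimum.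

In the gas phase the barrier is 20.3 kcal/mol for the fluoro member and 18.9 kcal/mol for the carbamoyl member; the carbamoyl member's is the lower by 1.4 kcal/mol.

In a conductor-like polarizable continuum model of acetonitrile, the fluoro member has a barrier of 21.6 kcal/mol and the carbamoyl member one of 18.7 kcal/mol: the carbamoyl member has the lower barrier, by 2.9 kcal/mol.

Set against the gas phase, the conductor-like model of acetonitrile moves the fluoro member's barrier by +1.3 kcal/mol and the carbamoyl member's by -0.2 kcal/mol; with its sign, as the carbamoyl member's barrier less the fluoro member's, the gap reads -1.4 kcal/mol and then -2.9 kcal/mol: a move of 1.5 kcal/mol.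

Among 164 counted pairs that 66 reactions of the class form, the median size of a barrier's move is 0.5 kcal/mol, that of a gap's move 0.1 kcal/mol; 0.5 kcal/mol or less is the move of eight gaps in ten; the order that is called in the gas phase, in 102 pairs, stands in the conductor-like model of acetonitrile in 95, is turned round in none and is too close to call in 7; the count takes in this pair too.

With a further pair of the class in view, the gap in the gas phase carries over to the conductor-like model of acetonitrile as it is, within 0.5 kcal/mol in eight cases of ten; a barrier by itself moves by 0.5 kcal/mol in the median, at least twice as far as a gap (0.1 kcal/mol); how true the continuum model is lies outside these numbers.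

With 1.5 kcal/mol, the move of this pair's gap lies beyond the allowance of 0.5 kcal/mol; the order of the two holds, with the carbamoyl member the lower in the gas phase as in the conductor-like model of acetonitrile.

How often such an estimate holds was counted on some computed cases of the class; for further cases it may hold less often.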